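`CO[c:5]1o[cH:2][cH:9][cH:7]1.C1COC([CH:3]=[O:1])O1`

The ring of atoms in which the bonds change has six members: C2, C9, C7 and C5 come from `CO[c:5]1o[cH:2][cH:9][cH:7]1`, and C3 and O1 come from `C1COC([CH:3]=[O:1])O1`. The whole step is drawn as `CO[c:5]1o[cH:2][cH:9][cH:7]1.C1COC([CH:3]=[O:1])O1>>CO[C@:5]12O[C@H:2]([CH:9]=[CH:7]1)[C@@H:3](C1OCCO1)[O:1]2`. Two bonds form, C2-C3 and C5-O1. Around the ring, C3-O1 drops to a single bond, C2-C9 and C7-C5 drop to single bonds, and C9-C7 rises to a double bond.

One thing differs between the two reactions: the group on C5. The methoxy member starts from `CO[c:5]1[cH:7][cH:9][cH:2]o1`, the ethyl member from `CC[c:5]1[cH:7][cH:9][cH:2]o1`, and both take up the same partner, `[O:1]=[CH:3]C1OCCO1`. The group sits directly on a reacting atom, at one end of the new bond C5-O1. What does this swap do to the barrier? Does it reach C5-O1 alone, or C2-C3 as well?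

Take the barrier. Unless the sentence names something else, read every energy as electronic energy at ωB97M-V/def2-TZVP on geometries from B3LYP-D3(BJ)/def2-SVP in the gas phase and every barrier as measured from the separated molecules. The members are compared by their exo transition states, and the endo ones are left out. In the calculation, going from the ethyl member to the methoxy member lowers the barrier in electronic energy above the separated molecules at ωB97M-V/def2-TZVP//B3LYP-D3(BJ)/def2-SVP in the gas phase by 5.6 kcal/mol, from 16.6 kcal/mol to 11.0 kcal/mol.

Now the transition states, one bond at a time. Charges are IAO charges and bond orders are Wiberg bond orders in the IAO basis, at B3LYP-D3(BJ)/def2-SVP. The bond to ask about next is C5-O1, on the carbon that carries the group. How long is it in each member? In the optimised structures, C5-O1 at the transition state of the methoxy member, 2.17 Å, is longer than that bond at the transition state of the ethyl member, 2.08 Å.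

What of C2-C3, the other new bond, and of the two carbons it joins? The two members are about the same in the C2-C3 distance, the charge on C2 and the charge on C3, all at the transition state. Which of the two new bonds has come further in each member? At the transition state of the methoxy member, C2-C3 is further along than C5-O1, and at the transition state of the ethyl member, C5-O1 is less advanced than C2-C3. Along the path, the transition state is central in both members.

What charge sits on the two ends of C5-O1? The charge on C5 at the transition state of the ethyl member, 0.32 e, is more negative than that at the transition state of the methoxy member, 0.48 e, and the charge on O1 at the transition state of the methoxy member, -0.55 e, is more negative than that at the transition state of the ethyl member, -0.52 e.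

Where does the step end, once both new bonds stand? At the end of the step, the reaction energy in electronic energy between the separate, relaxed molecules of the two sides at ωB97M-V/def2-TZVP//B3LYP-D3(BJ)/def2-SVP in the gas phase for the ethyl member, -5.3 kcal/mol, is higher than that for the methoxy member, -10.4 kcal/mol. For the same two transition states, the barrier in electronic energy above the separated molecules at B3LYP-D3(BJ)/def2-SVP in the gas phase for the methoxy member, 7.9 kcal/mol, is lower than that for the ethyl member, 14.1 kcal/mol.

And the C5-O1 distance at the transition state, beside the barrier?

In this pair the lower barrier in electronic energy above the separated molecules at ωB97M-V/def2-TZVP//B3LYP-D3(BJ)/def2-SVP in the gas phase goes with the longer C5-O1 distance at the transition state.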